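The ring to watch has six atoms at the transition state of this step: `Fc1cc(F)c[c:6]([B:5]2OCCO2)c1.C[C:3](=[O:4])[OH:7]>>Fc1cc(F)c[cH:6]c1.C[C:3]([O:4][B:5]1OCCO1)=[O:7]`. Walk around it at that point and you meet B5, C6, H7, O7, C3 and O4, and then B5 again.

Now the partners as drawn. The boronic ester `Fc1cc(F)c[c:6]([B:5]2OCCO2)c1` has boron on C6, and each of the two fluorines sits on a ring carbon meta to C6. The boron also belongs to a five-membered ring made of B5, two oxygens and two methylene carbons. The other partner is acetic acid, `C[C:3](=[O:4])[OH:7]`. Its C3 carries a methyl group, a double bond to O4 and a single bond to O7, and O7 holds H7.

Read across to the products. In `Fc1c[cH:6]cc(F)c1`, the former H7 stands on C6, in the place where boron stood. In `C[C:3](=[O:7])[O:4][B:5]1OCCO1`, B5 stands on O4. A synthetic chemist calls this protodeboronation: the arene loses its boron and takes a hydrogen in exchange.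

The bookkeeping is simple. Two bonds break and two form. B5-C6 breaks and H7-O7 breaks. B5-O4 forms and C6-H7 forms. The acid's two oxygens trade jobs: O7-C3 rises to a double bond and C3-O4 drops to a single bond. So the oxygen that held the hydrogen becomes the carbonyl oxygen, and the old carbonyl oxygen ends up tied to boron. All six changes are written in the same step. The five-membered ring on boron is drawn intact on both sides, and both fluorines stay on their carbons.

Energies are electronic, at B3LYP-D3(BJ)/def2-SVP; the barrier is counted from the complex of the two partners; each number in a solvent rests on single points at the gas-phase geometries and is set against the gas phase; 0.5 kcal/mol or less counts as about the same. For this step the calculation finds a barrier of 27.3 kcal/mol in the gas phase. Acetonitrile lowers the barrier by 1.5 kcal/mol in the conductor-like model and lowers it by 1.9 kcal/mol in SMD. Toluene lowers the barrier by 0.8 kcal/mol in the conductor-like model and lowers it by 0.9 kcal/mol in SMD. Acetonitrile leaves the barrier 0.7 kcal/mol below where toluene leaves it, both in the conductor-like model. The methyl group of the acid stands outside the six reacting atoms, as do the two fluorines. By charge is meant the IAO charge. The named atoms as drawn are boron B5, the arene carbon C6, the acid's hydrogen H7, its carbon C3 and its oxygens O4 and O7, and the bonds that change at them are B5-O4, C6-H7, B5-C6, H7-O7, O7-C3 and C3-O4. The named atoms bear about as much charge, whatever its sign, at the transition state as at the reactant end of the path. In every 100 steps computed alike whose named atoms bear about as much charge, signs aside, at the transition state, acetonitrile in the conductor-like model lowers the barrier in 46, raises it in 18 and leaves it about the same in 36: this step belongs to the 46 with the lower barrier; in SMD acetonitrile lowers this step's barrier.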